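`COC(=O)[N-:6][N+:5](C)=[CH2:2].C[Se][CH:7]=[CH2:9]>>COC(=O)[N:6]1[N:5](C)[CH2:2][C@@H:7]([Se]C)[CH2:9]1`

`COC(=O)[N-:6][N+:5](C)=[CH2:2].C[CH:7]=[CH2:9]>>COC(=O)[N:6]1[N:5](C)[CH2:2][C@@H:7](C)[CH2:9]1`

Taken from left to right as drawn, each of the two reactions is a 1,3-dipolar cycloaddition of an azomethine imine to an alkene.

The single change between the two structures is the group on C7: a methylseleno group in the methylseleno member, a methyl group in the methyl member. The left-hand side of each member holds two separate molecules. One is the same azomethine imine in both, a chain of C2, N5 and N6: C2 is a methylene end doubly bonded to N5, N5 carries a methyl group and the positive formal charge, and N6 carries the negative formal charge and a methyl ester group. The other is the alkene, with C7 doubly bonded to the methylene end C9. The right-hand side of each member is one neutral molecule with a five-membered ring. That ring runs N6, N5, C2, C7, C9 and back to N6. The new bonds are C2-C7 and N6-C9. The double bonds C2-N5 and C7-C9 are gone: each drops to a single bond, and N5 and N6 bear no formal charge on the right. The changed group sits directly on C7, an atom whose bonds change, on each side: on the left on an alkene carbon, on the right on a ring carbon bonded to C2 and C9.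

Which member has the lower, that is the more negative, reaction energy is said only for differences above 1.0 kcal/mol; the level B3LYP-D3(BJ)/def2-SVP and the gas phase are common to the four reaction energies; one definition serves both members: right-hand side less left-hand side, taken between the separate, relaxed molecules of the two sides; the structures of reactants and products were optimised once, at B3LYP-D3(BJ)/def2-SVP, and their harmonic frequencies come from that level too; the conditions behind a free energy are an ideal gas at 1 atm for each molecule, and 298.15 K; where two molecules become one, the free motion of two is traded for vibration in one, and the entropy so lost puts the reaction energy in free energy above the electronic one. For the reaction energy in electronic energy the calculation returns -48.3 kcal/mol for the methylseleno member and -49.7 kcal/mol for the methyl member: a difference of 1.4 kcal/mol, and the methyl member lies lower. In free energy the reaction energy of the methylseleno member is -30.8 kcal/mol and that of the methyl member -31.3 kcal/mol; the two differ by 0.5 kcal/mol: too close to call. The difference, the methyl member's reaction energy less the methylseleno member's, is what a formal exchange would cost or give: the methyl member's reaction forwards together with the methylseleno member's backwards. Between electronic energy and free energy the shifts in reaction energy are +17.5 kcal/mol for the methylseleno member, +18.4 kcal/mol for the methyl member; that takes the difference from -1.4 kcal/mol to -0.5 kcal/mol: a change of 0.9 kcal/mol. From 303 reactions of this class 288 pairs were formed and counted: signs aside, the median is 18.9 kcal/mol for a reaction energy's shift and 0.5 kcal/mol for a difference's change, and 0.9 kcal/mol bounds the change in eight pairs out of ten; ranking is possible in electronic energy for 200 pairs: in free energy the ranking comes out the same in 175, opposite in none, too close to call in 25; this pair is one of the pairs counted for the class. For a pair of the class that was not counted, the difference in electronic energy is kept as the estimate in free energy, with 0.9 kcal/mol either way covering eight cases out of ten; the ranking is kept in 175 of 200 ranked pairs; a difference changes by 0.5 kcal/mol in the median, a reaction energy on its own shifts by 18.9 kcal/mol: at least twice as much; the accuracy of the harmonic treatment is not what these counts test. This pair: a change of 0.9 kcal/mol in the difference, within the 0.9 kcal/mol that covers eight pairs in ten; the methyl member lies lower in electronic energy, while in free energy no lower member can be named.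

How often such an estimate holds was counted on some computed cases of the class; for further cases it may hold less often.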